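I look at the drawing: `C[Si:6](C)(C)[N:1]1C[C@H](CC#N)[C:4]1=[O:8]>>C[Si:6](C)(C)[O:8][C:4]1=[N:1]C[C@@H]1CC#N`. Three methyl groups sit on Si6, and Si6 sits on N1. N1 belongs to a four-membered ring that also holds C4, and C4 carries O8 as a carbonyl oxygen. A cyanomethyl group sits on the ring carbon next to C4.

The step drawn here, read from left to right, is a 1,3-shift of a silyl group from nitrogen to oxygen.

I commit to the bond changes. Si6-O8 forms. Si6-N1 breaks. C4-O8 drops to a single bond. N1-C4 rises to a double bond.

What would one expect from these structures? The forecaster pictured a pentacoordinate silicon bridging N1 and O8 at the saddle point. It reasoned that silicon should tolerate this expanded coordination. The forecaster thought that the pivot would leave the old and new bonds long and partly formed, and that this tight geometry would cost energy.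

The end point was weighed too. The forecaster argued that the silicon-oxygen bond should be stronger than the silicon-nitrogen bond, and that this should favour the product. It reasoned that a carbon-nitrogen double bond inside the ring should cost energy, and that trading amide conjugation for an imidate arrangement should cost more. It expected these effects to nearly cancel, with the step slightly downhill.

Now I need energies. Unless something else is named, an energy here is an electronic energy at ωB97M-V/def2-TZVP on geometries from B3LYP-D3(BJ)/def2-SVP in the gas phase, and a barrier is counted from the reactant at its lowest located minimum.

I begin with the bare energy. The calculation gives a 36.0 kcal/mol barrier in electronic energy above the reactant at its lowest located minimum at ωB97M-V/def2-TZVP//B3LYP-D3(BJ)/def2-SVP in the gas phase. The blind forecast of 30.0 kcal/mol for the barrier in electronic energy above the reactant at its lowest located minimum at ωB97M-V/def2-TZVP//B3LYP-D3(BJ)/def2-SVP in the gas phase came out 6.0 kcal/mol too low.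

Next I bring in vibrations. With zero-point energy included, I get a 35.5 kcal/mol barrier in electronic energy with zero-point energy above the reactant at its lowest located minimum at ωB97M-V/def2-TZVP//B3LYP-D3(BJ)/def2-SVP in the gas phase.

The enthalpy of activation is the difference in enthalpy between the saddle point and the reactant, so it holds the zero-point energy and the thermal energy of motion. For this step I have a 35.1 kcal/mol barrier in enthalpy above the reactant at its lowest located minimum at ωB97M-V/def2-TZVP//B3LYP-D3(BJ)/def2-SVP in the gas phase.

The harmonic treatment yields a 36.4 kcal/mol barrier in free energy (harmonic, 1 atm) above the reactant at its lowest located minimum at ωB97M-V/def2-TZVP//B3LYP-D3(BJ)/def2-SVP in the gas phase. Handling the low modes separately, I get a 36.1 kcal/mol barrier in free energy (low modes after Grimme, 1 atm) above the reactant at its lowest located minimum at ωB97M-V/def2-TZVP//B3LYP-D3(BJ)/def2-SVP in the gas phase.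

The standard state is the remaining choice. On the harmonic side, I find a 36.4 kcal/mol barrier in free energy (harmonic, 1 M) above the reactant at its lowest located minimum at ωB97M-V/def2-TZVP//B3LYP-D3(BJ)/def2-SVP in the gas phase. With the low modes treated separately, I find a 36.1 kcal/mol barrier in free energy (low modes after Grimme, 1 M) above the reactant at its lowest located minimum at ωB97M-V/def2-TZVP//B3LYP-D3(BJ)/def2-SVP in the gas phase.

Where does the count start? The path has its own starting point, and from there I have a 36.0 kcal/mol barrier in electronic energy above the minimum at the reactant end of the path at ωB97M-V/def2-TZVP//B3LYP-D3(BJ)/def2-SVP in the gas phase.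

Now I follow the step to its end.

I find a reaction energy in electronic energy between the minima at the two ends of the path at ωB97M-V/def2-TZVP//B3LYP-D3(BJ)/def2-SVP in the gas phase that comes to 8.6 kcal/mol.

I also find a reaction energy in electronic energy between the minima at the two ends of the path at B3LYP-D3(BJ)/def2-SVP in the gas phase that comes to 12.7 kcal/mol.

I note a reaction energy in electronic energy between the separate, relaxed molecules of the two sides at ωB97M-V/def2-TZVP//B3LYP-D3(BJ)/def2-SVP in the gas phase that comes to 8.5 kcal/mol.

The blind forecast of -2.0 kcal/mol for the reaction energy in electronic energy between the separate, relaxed molecules of the two sides at ωB97M-V/def2-TZVP//B3LYP-D3(BJ)/def2-SVP in the gas phase came out 10.5 kcal/mol too low.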